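Look at the two molecules as drawn before you think about any energy. The diene `[CH2:4]=[CH:5][C:8](=[CH2:7])F` carries a fluorine on the inner carbon C8, between the methylene end C7 and the carbon C5. Its partner `O=C/[CH:9]=[CH:2]/C(F)(F)F` has an aldehyde group on C9 and a trifluoromethyl group on C2. What has to happen? C4-C2 forms and C7-C9 forms, which gives the ring of `O=C[C@H:9]1[CH2:7][C:8](F)=[CH:5][CH2:4][C@@H:2]1C(F)(F)F`. C5-C8 rises to a double bond. C4-C5 drops to a single bond, C8-C7 drops to a single bond, and C2-C9 drops to a single bond. The reacting atoms form a ring of six atoms at the transition state, which is endo and has the aldehyde carbonyl group s-cis to the reacting C2-C9 double bond.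

How would you estimate the energies with no computer at hand? The forecaster reasoned that the aldehyde and the trifluoromethyl group both pull electrons from the alkene. It thought that the fluorine would change the reactivity of the diene only slightly. The forecaster judged that the trifluoromethyl group would make the approach of the partners somewhat harder. From these points it expected a barrier typical of a diene adding to an activated enal. For the reaction energy, the forecaster argued that trading two pi bonds for two sigma bonds should release much energy. It thought that the fluorine on the new alkene carbon and the neighbouring substituents would trim that release.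

Now you need a convention: barriers are counted from the separated molecules; unless something else is named they are given in electronic energy, in the gas phase, at ωB97M-V/def2-TZVP//B3LYP-D3(BJ)/def2-SVP. For this saddle point the calculation gives a barrier of 14.9 kcal/mol in electronic energy above the separated molecules at ωB97M-V/def2-TZVP//B3LYP-D3(BJ)/def2-SVP in the gas phase. On the height of the climb: the blind forecast of 22.0 kcal/mol for the barrier in electronic energy above the separated molecules at ωB97M-V/def2-TZVP//B3LYP-D3(BJ)/def2-SVP in the gas phase was 7.1 kcal/mol too high. The two sides of the equation are separated by a reaction energy in electronic energy between the separate, relaxed molecules of the two sides at ωB97M-V/def2-TZVP//B3LYP-D3(BJ)/def2-SVP in the gas phase that comes to -49.4 kcal/mol. The blind forecast of -33.0 kcal/mol for the reaction energy in electronic energy between the separate, relaxed molecules of the two sides at ωB97M-V/def2-TZVP//B3LYP-D3(BJ)/def2-SVP in the gas phase was 16.4 kcal/mol too high.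

Is that one barrier the whole story? You can quote the same saddle point in other kinds of energy. With the vibrations in their ground state you get a barrier of 16.6 kcal/mol in electronic energy with zero-point energy above the separated molecules at ωB97M-V/def2-TZVP//B3LYP-D3(BJ)/def2-SVP in the gas phase. The thermal terms lead to a barrier of 15.7 kcal/mol in enthalpy above the separated molecules at ωB97M-V/def2-TZVP//B3LYP-D3(BJ)/def2-SVP in the gas phase. Next in line stands a barrier of 30.4 kcal/mol in free energy (harmonic, 1 atm) above the separated molecules at ωB97M-V/def2-TZVP//B3LYP-D3(BJ)/def2-SVP in the gas phase. Treat the soft vibrations differently and you have a barrier of 30.8 kcal/mol in free energy (low modes after Grimme, 1 atm) above the separated molecules at ωB97M-V/def2-TZVP//B3LYP-D3(BJ)/def2-SVP in the gas phase.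

What about other levels on the same geometries? Side by side, the barrier in electronic energy above the separated molecules in the gas phase, always with the saddle point and the minima on both sides as optimised at B3LYP-D3(BJ)/def2-SVP, comes to 7.5 kcal/mol at B3LYP-D3(BJ)/def2-SVP, 17.6 kcal/mol at B3LYP/6-31G(d), 7.1 kcal/mol at B3LYP-D3(BJ)/6-31G(d), 11.5 kcal/mol at ωB97X-D/def2-SVP and 14.9 kcal/mol at ωB97M-V/def2-TZVP. Against the geometry's own level, going from B3LYP-D3(BJ)/def2-SVP to B3LYP/6-31G(d)//B3LYP-D3(BJ)/def2-SVP, in electronic energy in the gas phase, raises the barrier, counted from the separated molecules, by 10.2 kcal/mol. Likewise, going from B3LYP-D3(BJ)/def2-SVP to ωB97X-D/def2-SVP//B3LYP-D3(BJ)/def2-SVP, in electronic energy in the gas phase, raises the barrier, counted from the separated molecules, by 4.0 kcal/mol.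

One choice remains, the standard state. For a dissolved species the standard state of a free energy is a concentration of one mole per litre, where a gas is referred to a pressure of one atmosphere. With that reference the calculation arrives at a barrier of 28.9 kcal/mol in free energy (low modes after Grimme, 1 M) above the separated molecules at ωB97M-V/def2-TZVP//B3LYP-D3(BJ)/def2-SVP in the gas phase.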